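The bonds to be made and broken, named by their atom labels, can be read from the drawn reaction: `Fc1c(F)c(F)c([C:2]#[N+:4][S-:3])c(F)c1F.FC(F)(F)[C:7]#[CH:9]>>Fc1c(F)c(F)c(-[c:2]2[n:4][s:3][cH:9][c:7]2C(F)(F)F)c(F)c1F`. As drawn, from left to right, this step is a 1,3-dipolar cycloaddition of a nitrile sulfide to an alkyne.

Two bonds form, C2-C7 and S3-C9, and no pair of atoms bonded on the left comes apart on the right. The nitrile sulfide on the left has a pentafluorophenyl ring on C2, a triple bond between C2 and N4, and S3 attached to N4 as a terminal atom. N4 carries a formal positive charge and S3 a formal negative charge. The other molecule is trifluoropropyne, a small terminal alkyne with a triple bond between C7 and C9. C7 carries the trifluoromethyl group and C9 carries a hydrogen.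

The right side has a single neutral molecule, an isothiazole, whose five-membered ring holds one nitrogen, one sulfur and three carbons. Its ring runs C2, N4, S3, C9, C7, and the new bond C2-C7 closes it. C2-N4 is drawn as a triple bond on the left and as a ring bond on the right, and C7-C9 is drawn the same way. The drawn product carries no formal charges. The orientation is specific: C7, with its trifluoromethyl group, is joined to C2, with its pentafluorophenyl ring, and C9 is joined to S3. The two fluorinated groups stand on neighbouring ring carbons, and the ring hydrogen stands on the carbon next to sulfur.

The energies are electronic, in the gas phase; the geometries come from B3LYP-D3(BJ)/def2-SVP and stay the same at both levels; each reaction energy is taken between the separate, relaxed molecules of the two sides. This step's reaction energy is -86.2 kcal/mol at B3LYP-D3(BJ)/def2-SVP and -95.2 kcal/mol at ωB97M-V/def2-TZVP; that is a shift of -9.0 kcal/mol. Within the class, over 396 counted steps, the median shift is -6.5 kcal/mol, with eight of ten between -8.3 kcal/mol and -4.7 kcal/mol; this step is among those counted and lies under that span. Given a further step of the class, the estimate of the reaction energy at ωB97M-V/def2-TZVP is the value at B3LYP-D3(BJ)/def2-SVP less 6.5 kcal/mol, usually to within 1.8 kcal/mol, as far as that span reaches from the median; it is the shift's spread that the margin measures: how near either level comes to the true value is another matter. Worked on this step, -86.2 kcal/mol less 6.5 kcal/mol makes -92.7 kcal/mol; the calculation at ωB97M-V/def2-TZVP has -95.2 kcal/mol, 2.5 kcal/mol away, outside the margin.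

How often such an estimate holds was counted on some computed cases of the class; for further cases it may hold less often.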